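`CCC(=O)[N-:9][N+:3](C)=[CH2:2].FC(F)[C:5]#[CH:1]>>CCC(=O)[N:9]1[N:3](C)[CH2:2][CH:1]=[C:5]1C(F)F`

`CCC(=O)[N-:9][N+:3](C)=[CH2:2].c1coc([C:5]#[CH:1])n1>>CCC(=O)[N:9]1[N:3](C)[CH2:2][CH:1]=[C:5]1c1ncco1`

The two reactions drawn here belong to one class: read from left to right, each is a 1,3-dipolar cycloaddition of an azomethine imine to an alkyne.

One swap separates these two drawings: the group on C5 of the alkyne is difluoromethyl in the difluoromethyl member and an oxazol-2-yl ring in the oxazol-2-yl member. Keep that straight and the rest is shared.

The azomethine imine is the same molecule in both members. N9 carries the negative formal charge and a propanoyl group. N9 is bonded to N3, which carries the positive formal charge and a methyl group. N3 is double-bonded to C2, a methylene end.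

The alkyne partner is terminal: C1 bears a hydrogen, and C5 bears the varied group. In the difluoromethyl member, C5 is attached to a carbon with two fluorines and one hydrogen. In the oxazol-2-yl member, C5 is attached to the ring carbon between the ring oxygen and the ring nitrogen.

Two bonds form in both members: C2-C1 and N9-C5. Neither of the old bonds breaks: C2-N3 drops to a single bond, and C1-C5 drops to a double bond. Note the position of the change: the varied group sits directly on C5, a reacting atom that gains the new bond to N9.

Each product is a neutral five-membered ring with two adjacent nitrogens. Its ring atoms run N9, N3, C2, C1, C5, with the double bond between C1 and C5. The propanoyl group stays on N9, the methyl on N3 and the varied group on C5.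

No structure is optimised anew for either level: the geometries are those of B3LYP-D3(BJ)/def2-SVP; the barriers are given in electronic energy, in the gas phase; for either member a barrier is the height above the separated molecules; which barrier is the lower is said only for gaps over 1.0 kcal/mol.

For the difluoromethyl member the barrier at B3LYP/def2-SVP is 11.7 kcal/mol, for the oxazol-2-yl member it is 13.0 kcal/mol; between the two lies a gap of 1.3 kcal/mol, the difluoromethyl member being the lower.

At B3LYP-D3(BJ)/def2-SVP, the difluoromethyl member has a barrier of 3.8 kcal/mol and the oxazol-2-yl member one of 4.0 kcal/mol: the two lie 0.2 kcal/mol apart, too close to call.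

Set against B3LYP/def2-SVP, B3LYP-D3(BJ)/def2-SVP moves the difluoromethyl member's barrier by -7.9 kcal/mol and the oxazol-2-yl member's by -9.0 kcal/mol: the gap (the oxazol-2-yl member's barrier less the difluoromethyl member's) goes from +1.3 kcal/mol to +0.2 kcal/mol and so moves by 1.1 kcal/mol.

Taking the counted pairs of the class together, 150 pairs of 171 reactions, a gap moves by 0.5 kcal/mol in the median where a barrier moves by 8.2 kcal/mol (sizes alone), and by 1.1 kcal/mol or less in eight pairs of ten; taken over the 103 pairs whose gap is called at B3LYP/def2-SVP: the same order at B3LYP-D3(BJ)/def2-SVP in 94, the other order in 1, too close to call in 8; this pair is one of those counted.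

Should a further pair of this class come up, what the gap is at B3LYP/def2-SVP serves as the estimate at B3LYP-D3(BJ)/def2-SVP, and eight of ten stay within 1.1 kcal/mol of that; against a gap's 0.5 kcal/mol, a barrier's own median move is 8.2 kcal/mol: twice as much or more; these numbers leave aside how near either level comes to the truth.

This pair's gap moves by 1.1 kcal/mol, within the allowance of 1.1 kcal/mol; the pair's order, called at B3LYP/def2-SVP, comes too close to call at B3LYP-D3(BJ)/def2-SVP.

How often such an estimate holds was counted on some computed cases of the class; for further cases it may hold less often.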